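Seeing `C[Se:7]C.C[C:9](=[O:2])[O:1][OH:3]>>C[Se:7](C)=[O:3].C[C:9]([OH:2])=[O:1]`, the forecaster thought of the large, soft lone pair on Se7 reaching for O3. As drawn, from left to right, this step is an oxidation of a selenide to the selenoxide by a peracid. Partner A is `C[Se:7]C`, which bears Se7, and partner B is `C[C:9](=[O:2])[O:1][OH:3]`, which bears O1, O2, O3, H3 and C9.

Read off the drawing: Se7 carries two methyl groups, O3 is the outer oxygen of the peroxide unit and holds H3, and O2 is the carbonyl oxygen on C9. Se7-O3 forms, O3-O1 breaks, O3-H3 breaks and H3-O2 forms. On the right-hand side, C9 has O1 as its doubly bound oxygen and O2 as its hydroxyl oxygen.

The forecaster reasoned that selenium should be a strong nucleophile and that the peroxide bond should be weak. The forecaster concluded that the barrier should be low. The forecaster argued that the step should be strongly exothermic, since a strong selenium-oxygen double bond and a carboxylic acid would replace a weak peroxide bond. It reasoned that such a step should have a transition state resembling the reactants. The forecaster expected the selenium-oxygen bond to be still long and the peroxide bond to be stretched only modestly at that point. The proton was thought to trail the oxygen transfer. O3-H3 should therefore stay close to a normal hydroxyl bond at the saddle point. H3-O2 should remain a long contact to the carbonyl oxygen. The forecaster concluded that the transition state would be early.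

Now the energies. Energies are given in electronic energy at PBE0-D3(BJ)/def2-TZVP//B3LYP-D3(BJ)/def2-SVP in the gas phase, unless something else is named, and a barrier is counted from the separated molecules. Over the whole step the calculation gives a reaction energy of -31.3 kcal/mol in electronic energy between the separate, relaxed molecules of the two sides at PBE0-D3(BJ)/def2-TZVP//B3LYP-D3(BJ)/def2-SVP in the gas phase. The saddle point between the two ends carries a single imaginary frequency of 261i cm-1. The climb splits into what each partner pays and what the two partners get back from each other. The 0.5 kcal/mol of electronic energy to distort partner A, the 22.6 kcal/mol of electronic energy to distort partner B and the electronic interaction energy of -20.6 kcal/mol between them add up to the barrier of 2.5 kcal/mol in electronic energy above the separated molecules at B3LYP-D3(BJ)/def2-SVP in the gas phase. The barrier under the convention named above comes next. The calculation arrives at a barrier in electronic energy above the separated molecules at PBE0-D3(BJ)/def2-TZVP//B3LYP-D3(BJ)/def2-SVP in the gas phase that comes to 6.3 kcal/mol. The blind forecast of 9.0 kcal/mol for the barrier in electronic energy above the separated molecules at PBE0-D3(BJ)/def2-TZVP//B3LYP-D3(BJ)/def2-SVP in the gas phase came out 2.7 kcal/mol too high.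

Next the geometry of the saddle point, heavy atoms and then the proton. The optimised structure has Se7-O3 at 2.27 Å at the transition state, set beside Se7-O3 at 1.67 Å at the product end of the path. The peroxide bond enters as O3-O1 at 1.43 Å at the reactant end of the path and stands at O3-O1 at 1.80 Å at the transition state.

Now the proton and its two oxygens. The contact to the carbonyl oxygen appears as H3-O2 at 1.70 Å. The forecast of 1.75 Å for H3-O2 came out 0.05 Å too long, which counts as a hit. On the other side of H3 the path starts with O3-H3 at 0.99 Å at the reactant end of the path and reaches O3-H3 at 1.00 Å at the transition state. The forecast of 1.01 Å for O3-H3 came out 0.01 Å too long, which counts as a hit.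

Next, the electrons. Charges are IAO charges and bond orders are Wiberg bond orders in the IAO basis, at B3LYP-D3(BJ)/def2-SVP. Between the partners, partner A has given up 0.42 e of charge at the transition state, and partner B has taken up 0.42 e of charge at the transition state. Selenium goes in as Se7 with a charge of 0.17 e at the reactant end of the path and stands as Se7 with a charge of 0.48 e at the transition state. The peroxide oxygen that stays on C9 pairs O1 with a charge of -0.16 e at the reactant end of the path with O1 with a charge of -0.33 e at the transition state.

The bonds to O3 come with a bond order of 0.42 for Se7-O3 and a bond order of 0.54 for O3-O1. The bond order of O3-O1 at the transition state, 0.54, is smaller than that of O3-H3, 0.73, and the bond order of H3-O2 at the transition state, 0.13, is smaller than that of Se7-O3, 0.42. The acid end of the molecule has a bond order of 1.29 for O1-C9 at the transition state and a bond order of 1.61 for C9-O2.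

In the motion across the saddle, Se7-O3 makes up 47% of the stretching of the four forming and breaking bonds in the imaginary mode, and O3-O1 makes up 50% of the stretching of the four forming and breaking bonds in the imaginary mode. For the proton, H3-O2 makes up 3% of the stretching of the four forming and breaking bonds in the imaginary mode, and O3-H3 makes up 0% of the stretching of the four forming and breaking bonds in the imaginary mode.

Last question: how far has each bond come? Around O3, Se7-O3 has covered 36% of the way to its product bond order at the transition state, and O3-O1 has covered 45% of the way to its product bond order. Around the proton, H3-O2 has covered 13% of the way to its product bond order, and O3-H3 has covered 4% of the way to its product bond order. Along the path H3-O2 and O3-H3 change together. Along the path the bonds change in one stage. The step has a synchronicity of 0.57 at the transition state. The four forming and breaking bonds have made 24% of their change in bond order on average at the transition state. The blind forecast that the transition state would be early holds: the saddle point is early.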